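`c1c[cH:1][n:4][n:9][cH:5]1.Cl[C:8]#[CH:3]`

Of the four carbons that react, C8 carries chlorine and C3 carries hydrogen at the two ends of the alkyne, while C1 and C5 each carry hydrogen and stand next to the ring nitrogens N4 and N9: `c1c[cH:1][n:4][n:9][cH:5]1.Cl[C:8]#[CH:3]>>Cl[c:8]1[cH:1]cc[cH:5][cH:3]1.[N:9]#[N:4]`. The step drawn here, read from left to right, is a Diels-Alder reaction of a triazine or pyridazine with an alkyne in which dinitrogen leaves in the same kinetic step. From the saddle point the path followed at this level leads down to the aromatic ring and dinitrogen and passes the bicyclic adduct's geometry without stopping at a minimum. On the left stand pyridazine, `c1c[cH:1][n:4][n:9][cH:5]1`, with N4 and N9 adjacent in its six-membered ring, and chloroethyne, `[CH:3]#[C:8]Cl`. On the right stand chlorobenzene, `Cl[c:8]1[cH:1]cc[cH:5][cH:3]1`, and dinitrogen, `[N:9]#[N:4]`. Two bonds are new on the product side: C5-C3 forms and C1-C8 forms. Two bonds are gone: C5-N9 breaks and N4-C1 breaks. The triple bond C3-C8 of the alkyne stands as a ring bond in chlorobenzene, and N9-N4, a ring bond in pyridazine, is the triple bond of dinitrogen. The six-membered carbon ring of the product runs from C8 through C1, two unlabelled carbons, C5 and C3 back to C8. Each reaction energy is taken between the separate, relaxed molecules of the two sides; the comparison is of electronic energies in the gas phase; only the level of the energy changes: the geometries are those of B3LYP-D3(BJ)/def2-SVP. For this step the calculation gives a reaction energy of -106.8 kcal/mol at B3LYP-D3(BJ)/def2-SVP and of -109.5 kcal/mol at ωB97M-V/def2-TZVP, a shift of -2.7 kcal/mol. Within the class, over 156 counted steps, the shift has its median at -2.1 kcal/mol; -3.2 kcal/mol to -1.1 kcal/mol holds eight of ten; this step, one of those counted, lies inside that span. For a further step in this class, the reaction energy at ωB97M-V/def2-TZVP is estimated as the one at B3LYP-D3(BJ)/def2-SVP less 2.1 kcal/mol; the margin is 1.1 kcal/mol, that span's farthest reach from its median; what the margin covers is the shift's spread among the counted steps, not the error of either level. Applied to this step, the rule turns -106.8 kcal/mol into -108.9 kcal/mol (less 2.1 kcal/mol); the calculation at ωB97M-V/def2-TZVP has -109.5 kcal/mol, a gap of 0.6 kcal/mol, inside the margin.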